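`N[C:8](N)=[NH:1].C[C:5](=O)[NH2:7]`

Which bonds are made and which broken among C8-N7, N1-C5 and C5-N7 in `N[C:8](N)=[NH:1].C[C:5](=O)[NH2:7]>>C[C:5](=O)[NH:1][C:8](N)(N)[NH2:7]`? Its class: steps of two public data sets, computed anew, in which bonds between the same elements form, break and change their order in the same pattern.

What are the two molecules? On the left stands guanidine. Its central carbon, C8, carries two amino groups and a double bond to N1, and N1 bears one hydrogen. Beside it stands acetamide. Its carbonyl carbon, C5, carries a methyl group and a doubly bonded oxygen and is joined by a single bond to N7, an amino nitrogen with two hydrogens.

Which bonds change? Two bonds form and one breaks. N7 parts from C5 and joins C8: C5-N7 breaks and C8-N7 forms. N1 joins C5: N1-C5 forms. C8-N1, drawn double in guanidine, drops to a single bond.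

Does any hydrogen change its place? As drawn, none does. N1 bears one hydrogen on both sides of the arrow, and N7 bears two on both sides. The methyl group and the oxygen stay on C5, and the two unlabelled amino groups stay on C8.

What ring do the reacting atoms form at the saddle point? C8, N7, C5 and N1 make up a ring of four atoms there, with C8 joined to N7 and N1, and C5 joined to the same two nitrogens.

What is new in the product? C8 now bears four nitrogen atoms, all by single bonds, and N1 links it to the acetyl group.

On geometries from B3LYP-D3(BJ)/def2-SVP throughout: electronic energies in the gas phase, with barriers from the separated molecules.

Between M06-2X/def2-TZVP and ωB97M-V/def2-TZVP this step's barrier moves by -1.3 kcal/mol: from 42.1 kcal/mol to 40.8 kcal/mol. Of its class 106 steps are computed alike: for them that move has a median of -0.8 kcal/mol, and eight of ten lie between -1.7 kcal/mol and 0.0 kcal/mol: this step lies inside that span. The barrier at M06-2X/def2-TZVP with the class's median added came within 0.9 kcal/mol of the barrier at ωB97M-V/def2-TZVP in eight of ten or more of these steps: allow for as much on a next step of the class. For this step the sum is 41.3 kcal/mol and the barrier at ωB97M-V/def2-TZVP 40.8 kcal/mol: 0.5 kcal/mol apart, within the allowance; taken as it is, the barrier at M06-2X/def2-TZVP misses that at ωB97M-V/def2-TZVP by 1.3 kcal/mol; this step is itself among the 106 steps counted.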